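I start with the drawings. Two ketenes meet one ring, `[CH:4]1=[CH:2]OCCC1`. The ring oxygen sits on C2, and C4 carries a ring methylene. One ketene is `O=[C:7]=[CH:6]Cl`, with a chloro group on C6. The other is `CS[CH:6]=[C:7]=O`, with a methylthio group on C6. C7 carries the oxygen in both. That is the whole change. It sits directly on an atom that gains a bond. C6-C4 forms. C7-C2 forms. C6-C7 drops to a single bond. C2-C4 drops to a single bond. So a new ring closes through C6, C7, C2 and C4.

What would the group on C6 do? The forecaster reasoned that the chloro group would pull density out of the ketene and make C7 and C6 better electrophiles. It thought that the chloro group would leave the approach to C6 open. The forecaster reasoned that the methylthio group would push density back through its lone pair and leave the ketene less electrophilic. It also thought that the methyl arm would get in the way near the forming C6-C4 bond. The forecaster concluded that the chloro member should have the lower barrier, by a margin it put a figure on.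

I need energies now. The level is ωB97M-V/def2-TZVP//B3LYP-D3(BJ)/def2-SVP in the gas phase and the energies are given in electronic energy, unless something else is named; a barrier is counted from the separated molecules. On the direction of the effect: the blind forecast that the chloro member would have the lower barrier holds: the barrier in electronic energy above the separated molecules at ωB97M-V/def2-TZVP//B3LYP-D3(BJ)/def2-SVP in the gas phase for the methylthio member, 27.4 kcal/mol, is higher than that for the chloro member, 23.4 kcal/mol. The blind forecast of 3.0 kcal/mol for the gap by which the chloro member would lie below the other, both barriers taken in electronic energy above the separated molecules at ωB97M-V/def2-TZVP//B3LYP-D3(BJ)/def2-SVP in the gas phase, came out 1.0 kcal/mol too small, which counts as a hit. From one member to the other, the barrier in electronic energy above the separated molecules at ωB97M-V/def2-TZVP//B3LYP-D3(BJ)/def2-SVP in the gas phase of the methylthio member lies 4.0 kcal/mol above that of the chloro member.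

Now I take each transition state in turn. The bond orders are of Wiberg's kind, in the IAO basis and the charges are IAO charges, at B3LYP-D3(BJ)/def2-SVP. The group sits on C6. I keep C6-C4 and C7-C2 in view. At the transition state of the chloro member, C7-C2 is further along than C6-C4. C7-C2 is further along than C6-C4 at the transition state of the methylthio member. I commit to that for each member and look at the pair of bonds as a whole. The two forming bonds have made 46% of their change in bond order on average at the transition state of the chloro member, and the two forming bonds have made 41% of their change in bond order on average at the transition state of the methylthio member. Where do these points lie on the path? The transition state is central in both members. How evenly do the two bonds change? The synchronicity at the transition state of the methylthio member, 0.46, is smaller than that at the transition state of the chloro member, 0.58.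

Next I look at the charges on the reacting atoms. On C6, where the group sits, the charge on C6 at the transition state of the chloro member, -0.27 e, is more positive than that at the transition state of the methylthio member, -0.39 e. On C4, the atom that C6 bonds to, the charge on C4 at the transition state of the methylthio member, -0.11 e, is more negative than that at the transition state of the chloro member, -0.07 e. The other two atoms come next. The two members are about the same in the charge on C7 and the charge on C2, all at the transition state.

Where does the step end? The reaction energy in electronic energy between the separate, relaxed molecules of the two sides at ωB97M-V/def2-TZVP//B3LYP-D3(BJ)/def2-SVP in the gas phase for the chloro member, -28.1 kcal/mol, is lower than that for the methylthio member, -20.3 kcal/mol.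

I take one last look at the barriers. The barrier in electronic energy above the separated molecules at B3LYP-D3(BJ)/def2-SVP in the gas phase for the chloro member, 18.1 kcal/mol, is lower than that for the methylthio member, 19.7 kcal/mol.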